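Two bonds have to be made and none has to be broken in `C/[N:8]=[N+:1](\C)[N-:4]C1CC1.C1C[CH:2]=[CH:3]O1>>C[N:8]1[N:1](C)[N:4](C2CC2)[C@@H:3]2OCC[C@H:2]12`: N8-C2 and N4-C3 form, N8-N1 drops to a single bond, and C2-C3 drops to a single bond. The step drawn here, read from left to right, is a 1,3-dipolar cycloaddition of an azimine to an alkene. The azimine `C/[N:8]=[N+:1](\C)[N-:4]C1CC1` is an open chain of three nitrogens, N8, N1 and N4. N8 carries a methyl group and is double-bonded to N1. N1, the middle atom, carries another methyl group and the formal positive charge. N4 carries a cyclopropyl group and the formal negative charge. The alkene `[CH:2]1=[CH:3]OCC1` is dihydrofuran, a five-membered ring with one oxygen. C3 is bonded to that oxygen, C2 is bonded to a ring methylene group, and each of the two carbons bears one hydrogen. In the product `C[N:8]1[C@H:2]2CCO[C@H:3]2[N:4](C2CC2)[N:1]1C`, C3 stands between the ring oxygen and N4, and C2 carries N8 and the ring methylene group. The three nitrogens and the two carbons make up a five-membered ring fused to the oxygen ring along C2-C3, the formal charges are gone, and C2 and C3 are stereocentres. At the saddle point the reacting atoms form a ring of five atoms, in the exo arrangement. Every structure stays as optimised in the gas phase; a solvent model changes the energy alone; a barrier is counted from the separated molecules; one level serves throughout, B3LYP-D3(BJ)/def2-SVP, and the energies are electronic. This step's barrier is 2.3 kcal/mol in the gas phase and 5.2 kcal/mol in a conductor-like polarizable continuum model of toluene, a shift of +2.9 kcal/mol with the change of medium. Across the 203 steps counted in this class, the same change of medium shifts the barrier by +2.3 kcal/mol in the median, and by +1.0 kcal/mol to +3.5 kcal/mol in eight of ten; this step, itself counted, lies within that span. As for a further step of this class, the estimate of the barrier in the conductor-like model of toluene is the value in the gas phase plus 2.3 kcal/mol, in most cases within 1.3 kcal/mol (so far does the span reach from its median); the margin takes up the spread of the shift: how near a continuum model comes to a real solvent is another matter; the margin of this class is larger than half of its median shift (1.3 kcal/mol against 2.3 kcal/mol): in eight of ten counted steps the barrier shifts the same way, by +1.0 kcal/mol at one end and +3.5 kcal/mol at the other. Carried out on this step, the rule gives 2.3 kcal/mol plus 2.3 kcal/mol, that is 4.6 kcal/mol, beside 5.2 kcal/mol computed in the conductor-like model of toluene; the gap, 0.6 kcal/mol, lies inside the margin; without the 2.3 kcal/mol of the rule the gap is 2.9 kcal/mol.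

How often such an estimate holds was counted on some computed cases of the class; for further cases it may hold less often.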